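Which bonds have to be made and broken between the two molecules of `C[N+:9](=[CH2:5])[N-:8]C(=O)C(F)(F)F.Brc1ccc([C:4]#[CH:7])cc1>>C[N:9]1[CH2:5][CH:7]=[C:4](c2ccc(Br)cc2)[N:8]1C(=O)C(F)(F)F`?

The step drawn here, read from left to right, is a 1,3-dipolar cycloaddition of an azomethine imine to an alkyne.

Two bonds form, C5-C7 and N8-C4, and each joins one molecule to the other. No bond breaks outright. C5-N9 drops to a single bond. C7-C4, drawn triple in the alkyne, is drawn double in the product.

What does the azomethine imine `[CH2:5]=[N+:9](C)[N-:8]C(=O)C(F)(F)F` bring to these bonds? Its N9 carries the formal positive charge, a methyl group and the double bond to C5, a methylene end with two hydrogens. Its N8, bonded to N9, carries the formal negative charge and a trifluoroacetyl group.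

What does the alkyne `[CH:7]#[C:4]c1ccc(Br)cc1` bring? It is a terminal alkyne. C7 carries one hydrogen, and C4 carries a phenyl ring with a bromine atom para to the alkyne.

What is new in the product `C[N:9]1[CH2:5][CH:7]=[C:4](c2ccc(Br)cc2)[N:8]1C(=O)C(F)(F)F`? The two new bonds close a ring of five atoms, in which the two nitrogens stand next to each other. C4 now bears the bromophenyl group and N8, and C7 bears its hydrogen and C5. The formal charges are gone: N8 is a neutral nitrogen with the trifluoroacetyl group, and N9 is a neutral nitrogen with the methyl group.

The geometries come from B3LYP-D3(BJ)/def2-SVP; the barriers, electronic energies in the gas phase, count from the separated molecules.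

Between B3LYP/def2-SVP and B3LYP-D3(BJ)/def2-SVP this step's barrier moves by -9.2 kcal/mol: from 13.7 kcal/mol to 4.5 kcal/mol.

The moves of 392 steps computed alike in its class have the median -8.6 kcal/mol; eight of ten of those steps lie between -10.1 kcal/mol and -7.3 kcal/mol: this step lies inside that span.

Take the barrier at B3LYP/def2-SVP of a next step computed alike and add the median of its class; the barrier at B3LYP-D3(BJ)/def2-SVP should lie within 1.5 kcal/mol of that: for eight of ten or more of the counted steps the allowance was enough.

With nothing added this step's barriers at B3LYP/def2-SVP and at B3LYP-D3(BJ)/def2-SVP lie 9.2 kcal/mol apart; once the median is added the distance is 0.6 kcal/mol (the sum: 5.1 kcal/mol): within the allowance.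

This step belongs to the 392 steps counted. B3LYP-D3(BJ)/def2-SVP puts this step's barrier too low: on the same geometries ωB97M-V/def2-TZVP gives 12.2 kcal/mol.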